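Note to self, for when I come back to this step. What sits where in `C[C:9]([CH3:1])=[C:3](C)[CH-:8][N+:7]#[C:10]c1ccc(Cl)cc1>>C[C:9](=[CH2:1])/[C:3](C)=[CH:8]\[N:7]=[CH:10]\c1ccc(Cl)cc1`: C1 is a methyl carbon on C9 and carries H1. C9 bears a second methyl group and is double-bonded to C3. C3 has a methyl group of its own and is joined to C8, which holds one hydrogen and the formal minus charge. C8 is bonded to N7, which holds the formal plus charge and is triple-bonded to C10. C10 carries a chlorophenyl ring, with the chlorine para to C10.

So H1 has to travel from C1 to C10: H1-C1 breaks and H1-C10 forms. Along the chain, C1-C9 rises to a double bond, C9-C3 drops to a single bond, C3-C8 rises to a double bond and N7-C10 drops to a double bond. As drawn, from left to right, this step is a [1,6] shift of hydrogen from a methyl group, cis to the dipole on the far carbon of the vinyl group, to the nitrile carbon of a C-vinyl nitrile ylide, giving a 2-azatriene.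

The saddle point and the minima on both sides were optimised at B3LYP-D3(BJ)/def2-SVP in the gas phase, and every other level here is a single point on those geometries. Two things are open. How high is the barrier at each level? How large is the reaction energy at each? What follows is electronic energy at B3LYP-D3(BJ)/def2-SVP in the gas phase, with each barrier counted from the reactant at its lowest located minimum, wherever nothing else is named.

Shifts come first. Keep the same functional and swap the basis set: set against B3LYP-D3(BJ)/def2-SVP, B3LYP-D3(BJ)/6-31G(d)//B3LYP-D3(BJ)/def2-SVP moves the barrier, counted from the reactant at its lowest located minimum, by 0.0 kcal/mol: the two values count as about the same; both barriers are in electronic energy in the gas phase. Stay on that basis set and swap the functional: set against B3LYP-D3(BJ)/def2-SVP, M06-2X/6-31G(d)//B3LYP-D3(BJ)/def2-SVP raises the barrier, counted from the reactant at its lowest located minimum, by 2.5 kcal/mol; both barriers are in electronic energy in the gas phase. Back on the original basis set, with another functional: set against B3LYP-D3(BJ)/def2-SVP, PBE0-D3(BJ)/def2-SVP//B3LYP-D3(BJ)/def2-SVP lowers the barrier, counted from the reactant at its lowest located minimum, by 1.3 kcal/mol; both barriers are in electronic energy in the gas phase. The remaining level swaps functional and basis set at once: set against B3LYP-D3(BJ)/def2-SVP, ωB97M-V/def2-TZVP//B3LYP-D3(BJ)/def2-SVP raises the barrier, counted from the reactant at its lowest located minimum, by 3.0 kcal/mol; both barriers are in electronic energy in the gas phase.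

Now the barriers themselves: level after level on the same structures (the saddle point and the minima on both sides, from B3LYP-D3(BJ)/def2-SVP), the barrier in electronic energy above the reactant at its lowest located minimum in the gas phase reads 11.5 kcal/mol at B3LYP-D3(BJ)/def2-SVP, 11.5 kcal/mol at B3LYP-D3(BJ)/6-31G(d), 14.0 kcal/mol at M06-2X/6-31G(d), 10.2 kcal/mol at PBE0-D3(BJ)/def2-SVP and 14.5 kcal/mol at ωB97M-V/def2-TZVP.

Next the reaction energy, taken in the same order of levels. For the whole step, the calculation gives a -25.5 kcal/mol reaction energy in electronic energy between the reactant and the product, each at its lowest located minimum at B3LYP-D3(BJ)/def2-SVP in the gas phase. With the basis set swapped comes a -26.8 kcal/mol reaction energy in electronic energy between the reactant and the product, each at its lowest located minimum at B3LYP-D3(BJ)/6-31G(d)//B3LYP-D3(BJ)/def2-SVP in the gas phase. Then comes a -28.3 kcal/mol reaction energy in electronic energy between the reactant and the product, each at its lowest located minimum at M06-2X/6-31G(d)//B3LYP-D3(BJ)/def2-SVP in the gas phase. Next stands a -25.1 kcal/mol reaction energy in electronic energy between the reactant and the product, each at its lowest located minimum at PBE0-D3(BJ)/def2-SVP//B3LYP-D3(BJ)/def2-SVP in the gas phase. The last level gives a -28.3 kcal/mol reaction energy in electronic energy between the reactant and the product, each at its lowest located minimum at ωB97M-V/def2-TZVP//B3LYP-D3(BJ)/def2-SVP in the gas phase.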